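`c1coc([C:5]#[CH:1])c1.C1CO[BH:9]O1`

Notes to self on the furan alkyne, starting from the drawing. C5 is the inner alkyne carbon and carries the furan ring directly, through the ring carbon next to the oxygen. C1 is the terminal alkyne carbon and has one hydrogen of its own. In the other molecule, B9 sits in a five-membered ring with two oxygens and two carbons. Each of those oxygens is bonded to B9, and the remaining substituent on B9 is H9. So four atoms matter here: C1, C5, B9 and H9.

The step as drawn: `c1coc([C:5]#[CH:1])c1.C1CO[BH:9]O1>>c1coc(/[CH:5]=[CH:1]/[B:9]2OCCO2)c1`.

The step drawn here, read from left to right, is a hydroboration of an alkyne by a free monomeric borane, boron and hydrogen adding to one side over four centres.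

Reading the right side of the drawing, B9 now sits on C1, the terminal carbon, and the former H9 sits on C5, the carbon that carries the furan ring. Two bonds form, C1-B9 and C5-H9, and one breaks, B9-H9. C1-C5 is drawn triple on the left and double on the right. C1 keeps its own hydrogen, and both rings are drawn unchanged.

The saddle point and the minima on both sides were optimised at B3LYP-D3(BJ)/def2-SVP, which makes that the geometry's own level. PBE0-D3(BJ)/def2-TZVP and ωB97X-D/def2-SVP are single points on those structures. Open questions for this one saddle point: how far does the barrier shift on going to each of the other two levels, and what number stands at each?

Convention for these notes: unless something else is named, barriers are counted from the separated molecules and given in electronic energy, in the gas phase, at B3LYP-D3(BJ)/def2-SVP.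

Start with the shifts. For the first of the two single points, with B3LYP-D3(BJ)/def2-SVP as the reference, PBE0-D3(BJ)/def2-TZVP//B3LYP-D3(BJ)/def2-SVP gives a barrier, counted from the separated molecules, that is 2.2 kcal/mol lower, in electronic energy in the gas phase. For the second, with B3LYP-D3(BJ)/def2-SVP as the reference, ωB97X-D/def2-SVP//B3LYP-D3(BJ)/def2-SVP gives a barrier, counted from the separated molecules, that is 1.4 kcal/mol lower, in electronic energy in the gas phase.

Now the barriers themselves, in the same order, with the reference level at the head. The geometry's own level gives a 34.3 kcal/mol barrier at B3LYP-D3(BJ)/def2-SVP in the gas phase, in electronic energy, above the separated molecules. The first single point comes to a 32.1 kcal/mol barrier at PBE0-D3(BJ)/def2-TZVP//B3LYP-D3(BJ)/def2-SVP in the gas phase, in electronic energy, above the separated molecules. The second comes to a 32.9 kcal/mol barrier at ωB97X-D/def2-SVP//B3LYP-D3(BJ)/def2-SVP in the gas phase, in electronic energy, above the separated molecules.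

Last question: what separates the two sides of the step at each level? The geometry's own level has a reaction energy of -57.7 kcal/mol at B3LYP-D3(BJ)/def2-SVP in the gas phase, in electronic energy, between the separate, relaxed molecules of the two sides. The first single point has a reaction energy of -58.3 kcal/mol at PBE0-D3(BJ)/def2-TZVP//B3LYP-D3(BJ)/def2-SVP in the gas phase, in electronic energy, between the separate, relaxed molecules of the two sides. The second has a reaction energy of -59.0 kcal/mol at ωB97X-D/def2-SVP//B3LYP-D3(BJ)/def2-SVP in the gas phase, in electronic energy, between the separate, relaxed molecules of the two sides.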